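`C[CH:3]=[N+:8]=[N-:5].C[C:1](C)=[CH:6]C1CC1`

Take the ring of five reacting atoms at the saddle point, C3, N8, N5, C6 and C1, in this reaction: `C[CH:3]=[N+:8]=[N-:5].C[C:1](C)=[CH:6]C1CC1>>C[C@@H:3]1[N:8]=[N:5][C@H:6](C2CC2)[C:1]1(C)C`. As drawn, from left to right, this step is a 1,3-dipolar cycloaddition of a diazo compound to an alkene.

What can you read off the drawing? On the left, C3 carries a methyl group and one hydrogen. It is double-bonded to N8, which bears the positive formal charge, and N8 is double-bonded to N5, the end of the chain, which bears the negative one. In the alkene, C1 carries two methyl groups, and C6 carries one hydrogen and the cyclopropyl group. C1-C6 is the double bond of that molecule.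

What has to change? Two bonds form, C3-C1 and N5-C6. C1-C6 drops to a single bond, and so does C3-N8. The product keeps the methyl group on C3, the two methyl groups on C1 and the cyclopropyl group on C6.

The saddle point and the minima on both sides were optimised at B3LYP-D3(BJ)/def2-SVP, and each of the other levels you meet here is a single point on those structures. So you can ask two plain questions. How high is the barrier at the level of the geometry? And what does each of the other levels do to that number?

Here the level is B3LYP-D3(BJ)/def2-SVP in the gas phase, energies are told in electronic energy and a barrier is measured from the separated molecules, save where something else is named.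

Take the three other levels one after another, and look at the shifts before any barrier itself. Which way does the number shift with the opening single point? Going from B3LYP-D3(BJ)/def2-SVP to B3LYP/6-31G(d)//B3LYP-D3(BJ)/def2-SVP, in electronic energy in the gas phase, raises the barrier, counted from the separated molecules, by 8.4 kcal/mol. And with the next one? Going from B3LYP-D3(BJ)/def2-SVP to M06-2X/6-311+G(d,p)//B3LYP-D3(BJ)/def2-SVP, in electronic energy in the gas phase, raises the barrier, counted from the separated molecules, by 2.5 kcal/mol. And with the remaining one? Going from B3LYP-D3(BJ)/def2-SVP to PBE0-D3(BJ)/def2-TZVP//B3LYP-D3(BJ)/def2-SVP, in electronic energy in the gas phase, raises the barrier, counted from the separated molecules, by 1.9 kcal/mol.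

Now for the barriers themselves, in the same order, with the geometry's own level at the head of the line. The calculation has a barrier of 15.3 kcal/mol at B3LYP-D3(BJ)/def2-SVP in the gas phase, in electronic energy, above the separated molecules. Then comes a barrier of 23.7 kcal/mol at B3LYP/6-31G(d)//B3LYP-D3(BJ)/def2-SVP in the gas phase, in electronic energy, above the separated molecules. Next stands a barrier of 17.8 kcal/mol at M06-2X/6-311+G(d,p)//B3LYP-D3(BJ)/def2-SVP in the gas phase, in electronic energy, above the separated molecules. The remaining single point gives a barrier of 17.2 kcal/mol at PBE0-D3(BJ)/def2-TZVP//B3LYP-D3(BJ)/def2-SVP in the gas phase, in electronic energy, above the separated molecules.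

What about the two ends of the reaction, the product set against the two starting molecules? The calculation finds a -32.2 kcal/mol reaction energy at B3LYP-D3(BJ)/def2-SVP in the gas phase, in electronic energy, between the separate, relaxed molecules of the two sides. Then you read a -25.9 kcal/mol reaction energy at B3LYP/6-31G(d)//B3LYP-D3(BJ)/def2-SVP in the gas phase, in electronic energy, between the separate, relaxed molecules of the two sides. Next stands a -39.6 kcal/mol reaction energy at M06-2X/6-311+G(d,p)//B3LYP-D3(BJ)/def2-SVP in the gas phase, in electronic energy, between the separate, relaxed molecules of the two sides. The series ends with a -37.5 kcal/mol reaction energy at PBE0-D3(BJ)/def2-TZVP//B3LYP-D3(BJ)/def2-SVP in the gas phase, in electronic energy, between the separate, relaxed molecules of the two sides.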